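In `CCC[N+:6](=[CH2:3])[CH-:1][CH:2]=[C:8](C)[CH3:7]>>CCC[N:6]([CH3:3])/[CH:1]=[CH:2]\[C:8](C)=[CH2:7]` the groups beside the reacting atoms are alkyl groups: a propyl group on N6, next to the methylene carbon C3, and a further methyl group on C8, next to the methyl carbon C7.

The step drawn here, read from left to right, is a [1,6] shift of hydrogen from a methyl group, cis to the dipole on the far carbon of the vinyl group, to the methylene end of a vinyl azomethine ylide, giving an N-methyl-1-aminodiene.

The left side is one molecule with two formal charges on directly bonded atoms: plus on N6 and minus on C1. C3 is joined to the positive nitrogen by a double bond, and C2 is joined to C8 by a double bond. C7 and C3 are the two ends of a chain of six atoms: C7, C8, C2, C1, N6, C3. The H7-C7 bond breaks and the H7-C3 bond forms, which makes C3 a methyl group on nitrogen and leaves C7 as a methylene end. The double bonds change places in the same step. N6-C3 drops to a single bond, and C8-C2 drops to a single bond. C2-C1 rises to a double bond, and C7-C8 rises to a double bond. The right side is again one molecule, with no formal charge on any atom: a neutral tertiary amine whose nitrogen stands on a diene. That diene has C2-C1 and C7-C8 as its double bonds, and the new C2-C1 double bond is drawn with N6 and C8 cis to each other.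

Both reaction energies are differences between the reactant and the product, each at its lowest located minimum, product side less reactant side; energies, geometries and harmonic frequencies alike come from B3LYP-D3(BJ)/def2-SVP, gas phase; the class is one in which one molecule becomes another; free energies are for ideal gases at 298.15 K, each species at 1 atm; the entropy term of a correction is minus that temperature times the change of entropy, so a loss of entropy gives it a plus sign. This step has an electronic reaction energy of -20.8 kcal/mol; in free energy it stands at -18.2 kcal/mol: a correction of +2.6 kcal/mol. By itself the entropy term is +1.9 kcal/mol: no molecule is gained or lost, so almost none of the free motion becomes vibration, or vibration free motion; zero-point energy and thermal enthalpy make up the other +0.7 kcal/mol of the correction. Class aside, over 17,607 computed steps in which one molecule becomes another, none larger than 26 non-hydrogen atoms, +0.1 kcal/mol is the median correction, and from -1.6 kcal/mol to +3.1 kcal/mol lie four in five; where no class is known, the rule by the count of molecules adds nothing to the electronic reaction energy; keep a margin of 3.0 kcal/mol. For the 127 steps counted in this class alone the correction has a median of +1.4 kcal/mol and spans +0.3 kcal/mol to +2.5 kcal/mol in four cases of five; this step's own correction lies over that range. Knowing the class sharpens the estimate: add 1.4 kcal/mol to the electronic reaction energy of a further step to reach the one in free energy, margin 1.1 kcal/mol, and at least four in five of the counted corrections lie that near the median; both margins are on the correction between the two kinds of energy, neither on the level's own error; 1.1 kcal/mol on a median correction of 1.4 kcal/mol: more than half: what the class adds for a further step is the direction of the correction more than a number. Here the rule by the count of molecules leaves -20.8 kcal/mol as it stands, and the calculation gives -18.2 kcal/mol: a gap of 2.6 kcal/mol, inside that rule's margin of 3.0 kcal/mol. By the class's median, -20.8 kcal/mol plus 1.4 kcal/mol, the estimate for this step is -19.4 kcal/mol: a gap of 1.2 kcal/mol to the computed -18.2 kcal/mol, outside the class's margin of 1.1 kcal/mol; of the two the class's rule lands nearer.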